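`C=C/[CH:9]=[CH:8]\[CH:2]=[CH:1]/[CH2:3]C(=O)OCC>>C=C[CH2:9]/[CH:8]=[CH:2]\[CH:1]=[CH:3]\C(=O)OCC`

`C=C/[CH:9]=[CH:8]\[CH:2]=[CH:1]/[CH2:3]C1CCC1>>C=C[CH2:9]/[CH:8]=[CH:2]\[CH:1]=[CH:3]\C1CCC1`

The pair shown is made of two reactions of a single class: each time, from left to right as drawn, a [1,5]-sigmatropic hydrogen shift.

Single change between the two structures: the group on C3. In the ethoxycarbonyl member it is an ester group, joined to the chain through its carbonyl carbon, with the ethyl on the ester oxygen; in the cyclobutyl member it is a four-membered carbon ring, joined to the chain through one ring carbon.

Left-hand side, both members: an open carbon chain with a vinyl group on C9, double bonds between C8 and C9 and between C1 and C2, and C3 as a saturated carbon holding H3. Right-hand side: an isomer of that chain, with C9 now the saturated carbon next to the vinyl group.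

Bonds, same for both members: H3-C9 forms and H3-C3 breaks. C3-C1 rises to a double bond. C2-C8 rises to a double bond. C1-C2 drops to a single bond. C8-C9 drops to a single bond.

Where the group sits: directly on an atom whose bonds change. On the left C3 carries it along with H3; on the right C3 carries it at the end of the double bond to C1.

Lower means more negative or less positive, and a lower member is named only where the two differ by more than 1.0 kcal/mol; for both members the reaction energy is taken between the reactant and the product, each at its lowest located minimum, right-hand side less left-hand side; structures are not part of the comparison: reactants and products are the gas-phase ones in both media; only the medium changes; the reaction energies stay electronic and at B3LYP-D3(BJ)/def2-SVP.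

The ethoxycarbonyl member has a reaction energy of 1.8 kcal/mol in the gas phase, the cyclobutyl member one of 4.9 kcal/mol: the ethoxycarbonyl member is lower in reaction energy by 3.1 kcal/mol.

For the reaction energy in a conductor-like polarizable continuum model of acetonitrile the calculation returns 1.8 kcal/mol for the ethoxycarbonyl member and 5.0 kcal/mol for the cyclobutyl member: a difference of 3.2 kcal/mol, and the ethoxycarbonyl member lies lower.

The cyclobutyl member's reaction energy less the ethoxycarbonyl member's equals the energy of an exchange on paper, in which the cyclobutyl member's reaction runs forwards and the ethoxycarbonyl member's backwards.

As the medium changes, the ethoxycarbonyl member's reaction energy shifts by 0.0 kcal/mol, the cyclobutyl member's by +0.1 kcal/mol; the difference between the two changes by 0.1 kcal/mol, from +3.1 kcal/mol to +3.2 kcal/mol.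

The count for this class covers 206 pairs built from 137 reactions: by size, reaction energies shift by 0.3 kcal/mol in the median and differences change by 0.3 kcal/mol; eight in ten differences change by no more than 0.8 kcal/mol; of 120 pairs with a lower member in the gas phase, that member is still the lower in the conductor-like model of acetonitrile in 91, the other one in none, and the call is too close in 29; this pair was itself counted for the class.

In the case of one more pair from this class, the difference in the conductor-like model of acetonitrile can be put equal to the one in the gas phase, a rule that is off by 0.8 kcal/mol or less eight times out of ten; the lower member stays the lower in 91 of 120 pairs that can be ranked; for a single reaction energy the median shift, 0.3 kcal/mol, is not above the 0.3 kcal/mol by which a difference changes; whether the continuum model is right in itself, these counts do not say.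

This pair's own difference changes by 0.1 kcal/mol between the two settings, within the rule's 0.8 kcal/mol; the ranking is the same both times: the ethoxycarbonyl member lies lower in the gas phase and in the conductor-like model of acetonitrile.

How often such an estimate holds was counted on some computed cases of the class; for further cases it may hold less often.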